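`C[C@H:7](c1ccco1)[C:8](=O)[CH:9]=[N+:3]=[N-:2]>>C[C@H:7](c1ccco1)[CH:9]=[C:8]=O.[N:3]#[N:2]`

`C[C@@H:7](C1OCCO1)[C:8](=O)[CH:9]=[N+:3]=[N-:2]>>C[C@@H:7](C1OCCO1)[CH:9]=[C:8]=O.[N:3]#[N:2]`

Read from left to right, both reactions drawn here are of one class: each is a Wolff rearrangement.

Constant across the pair: each reactant is a diazo ketone. C7 carries a methyl group and one hydrogen and is bonded to the carbonyl carbon C8. C8 is bonded to C9, which bears one hydrogen and the diazo unit of N3 and N2. The bond changes are the same in the 2-furyl member and the 1,3-dioxolan-2-yl member. C9-N3 breaks, N2-N3 rises to a triple bond, and N3 and N2 leave as dinitrogen. C7-C8 breaks and C7-C9 forms, so C7 shifts from C8 to C9. C8-C9 rises to a double bond, and C8 keeps its oxygen. The organic product is a ketene: C9 bears C7 and one hydrogen, and C8 is doubly bonded to C9 and to oxygen.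

The one change is the group on C7, an atom that forms one bond and breaks another, so the group sits directly on a reacting atom. The 2-furyl member has a five-membered ring of four carbons and one oxygen, joined through the ring carbon next to that oxygen. The 1,3-dioxolan-2-yl member has a saturated five-membered ring of three carbons and two oxygens, joined through the ring carbon between those oxygens.

One set of geometries, from B3LYP-D3(BJ)/def2-SVP, serves both kinds of energy, and the harmonic frequencies come from there too; the numbers compared are barriers at B3LYP-D3(BJ)/def2-SVP in the gas phase; for either member a barrier is the height above the reactant at its lowest located minimum; two barriers that lie 1.0 kcal/mol or less apart count as too close to call; a free energy here means 298.15 K and an ideal gas at 1 atm for every molecule.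

In electronic energy the calculation gives 43.0 kcal/mol for the 2-furyl member and 43.2 kcal/mol for the 1,3-dioxolan-2-yl member: 0.2 kcal/mol apart, and so too close to call.

The 2-furyl member's barrier stands at 38.5 kcal/mol and the 1,3-dioxolan-2-yl member's at 36.9 kcal/mol in free energy; between the two lies a gap of 1.6 kcal/mol, the 1,3-dioxolan-2-yl member being the lower.

The change from electronic energy to free energy moves the 2-furyl member's barrier by -4.5 kcal/mol and the 1,3-dioxolan-2-yl member's by -6.3 kcal/mol; the gap between the two, counted as the 1,3-dioxolan-2-yl member's barrier less the 2-furyl member's, changes from +0.2 kcal/mol to -1.6 kcal/mol, by 1.8 kcal/mol.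

Taking the counted pairs of the class together, 65 pairs of 69 reactions, 5.0 kcal/mol is the median size of a barrier's move and 1.0 kcal/mol that of a gap's; eight of ten gaps move by 1.9 kcal/mol or less; 24 of the pairs have a gap that is called in electronic energy: in free energy the order is kept in 16 of these, turned round in 1 and too close to call in 7; the class's count takes in this pair too.

With a further pair of the class in view, the estimate of the gap in free energy is the gap in electronic energy, to within 1.9 kcal/mol in eight cases of ten; against a gap's 1.0 kcal/mol, a barrier's own median move is 5.0 kcal/mol: twice as much or more; these numbers leave aside how near the harmonic treatment comes to the truth.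

The gap of this pair moves by 1.8 kcal/mol, which lies within the 1.9 kcal/mol that covers eight cases of ten; in electronic energy the two are too close to call; in free energy the 1,3-dioxolan-2-yl member has the lower barrier.

How often such an estimate holds was counted on some computed cases of the class; for further cases it may hold less often.

B3LYP-D3(BJ)/def2-SVP puts the electronic barriers too high: on the same geometries ωB97M-V/def2-TZVP gives 35.1 kcal/mol for the 2-furyl member and 31.6 kcal/mol for the 1,3-dioxolan-2-yl member. By those values the 1,3-dioxolan-2-yl member has the lower barrier.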